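`COC[c:3]1nc[cH:5][n:1][n:4]1.CC(C)(F)[C:2]#[CH:8]`

We have two bonds to make, C3-C2 and C5-C8, and two to break, C3-N4 and N1-C5, in the reaction `COC[c:3]1nc[cH:5][n:1][n:4]1.CC(C)(F)[C:2]#[CH:8]>>COC[c:3]1nc[cH:5][cH:8][c:2]1C(C)(C)F.[N:1]#[N:4]`. Let us read the drawing on the board slowly. C3 carries the methoxymethyl group and is bonded to N4; N4 is bonded to N1, and N1 to C5. On the alkyne, C2 carries the carbon with the fluorine and the two methyl groups, and C8 carries the hydrogen. So C3 meets C2, C5 meets C8, and the nitrogens N1 and N4 leave the ring still bonded to each other, as dinitrogen. A six-membered ring with three nitrogens goes in, and a six-membered ring with one nitrogen comes out.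

We take the saddle point and the minima on both sides as optimised at B3LYP-D3(BJ)/def2-SVP, and every other level on our board is a single point on those geometries. As drawn, from left to right, this step is a Diels-Alder reaction of a triazine or pyridazine with an alkyne in which dinitrogen leaves in the same kinetic step. From the saddle point the path followed at this level leads down to the aromatic ring and dinitrogen and passes the bicyclic adduct's geometry without stopping at a minimum.

Three questions stay open. How high is the barrier? How much energy does the whole step release? And how far does each of those numbers differ from level to level?

For the numbers, here the level is B3LYP-D3(BJ)/def2-SVP in the gas phase, energies are told in electronic energy and a barrier is measured from the separated molecules, save where something else is named. We begin with the reference, where the calculation gives a barrier that comes to 19.1 kcal/mol above the separated molecules, in electronic energy at B3LYP-D3(BJ)/def2-SVP in the gas phase. The step as a whole has a reaction energy of -100.7 kcal/mol between the separate, relaxed molecules of the two sides, in electronic energy at B3LYP-D3(BJ)/def2-SVP in the gas phase.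

Now the basis set. One level differs from the reference in its basis set alone, so what does the barrier come to there? The single points yield a barrier that comes to 17.6 kcal/mol above the separated molecules, in electronic energy at B3LYP-D3(BJ)/6-31G(d)//B3LYP-D3(BJ)/def2-SVP in the gas phase. And the whole step? For that we find a reaction energy of -100.2 kcal/mol between the separate, relaxed molecules of the two sides, in electronic energy at B3LYP-D3(BJ)/6-31G(d)//B3LYP-D3(BJ)/def2-SVP in the gas phase. With B3LYP-D3(BJ)/def2-SVP as the reference, B3LYP-D3(BJ)/6-31G(d)//B3LYP-D3(BJ)/def2-SVP gives a barrier, counted from the separated molecules, that is 1.5 kcal/mol lower, in electronic energy in the gas phase.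

Two levels remain, each with another functional and another basis set. We take PBE0-D3(BJ)/def2-TZVP next and ask the same two questions. Its single points on our geometries yield a barrier that comes to 20.6 kcal/mol above the separated molecules, in electronic energy at PBE0-D3(BJ)/def2-TZVP//B3LYP-D3(BJ)/def2-SVP in the gas phase. For the whole step we write down a reaction energy of -98.7 kcal/mol between the separate, relaxed molecules of the two sides, in electronic energy at PBE0-D3(BJ)/def2-TZVP//B3LYP-D3(BJ)/def2-SVP in the gas phase. With B3LYP-D3(BJ)/def2-SVP as the reference, PBE0-D3(BJ)/def2-TZVP//B3LYP-D3(BJ)/def2-SVP gives a barrier, counted from the separated molecules, that is 1.5 kcal/mol higher, in electronic energy in the gas phase.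

That leaves one more on the board, and again we start with the saddle point. Here we have a barrier that comes to 25.4 kcal/mol above the separated molecules, in electronic energy at ωB97X-D/6-311+G(d,p)//B3LYP-D3(BJ)/def2-SVP in the gas phase. The two sides of the reaction are separated by a reaction energy of -100.7 kcal/mol between the separate, relaxed molecules of the two sides, in electronic energy at ωB97X-D/6-311+G(d,p)//B3LYP-D3(BJ)/def2-SVP in the gas phase. With B3LYP-D3(BJ)/def2-SVP as the reference, ωB97X-D/6-311+G(d,p)//B3LYP-D3(BJ)/def2-SVP gives a barrier, counted from the separated molecules, that is 6.3 kcal/mol higher, in electronic energy in the gas phase.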